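`CC(C)(C)O[C@H:7]1[CH:8]=[CH:2][CH2:6]1`

A: Each reactant is a four-membered ring with one double bond. The ring double bond joins C8 and C2, and C6 is a plain methylene. C7 carries the group that varies: tert-butoxy in `CC(C)(C)O[C@H:7]1[CH:8]=[CH:2][CH2:6]1`, trifluoroacetyl in `O=C([C@H]1C=CC1)C(F)(F)F`. Nothing else differs between the two members.

B: Which bonds have to change?

A: C7-C6 breaks. C7-C8 rises to a double bond, C2-C6 rises to a double bond, and C8-C2 drops to a single bond. Each product is an open diene running C7, C8, C2, C6, with the group still on C7. The varied group sits on an atom that loses a bond.

B: What would one have looked for, with the group on that atom, before any calculation?

A: The forecaster reasoned that the lone pairs on the oxygen bound to C7 would feed the emptying orbital combination as the group rotates outward. It expected this to stabilize the transition state of the tert-butoxy member.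

B: And the carbonyl group?

A: The forecaster thought its overlap with the breaking bond would be best on inward rotation. Turning outward should forfeit that overlap. It concluded that the tert-butoxy member would have the lower barrier, and it guessed a size for the gap.

B: Now the barriers.

A: First the convention: the level is ωB97M-V/def2-TZVP//B3LYP-D3(BJ)/def2-SVP in the gas phase and the energies are given in electronic energy, unless something else is named; a barrier is counted from the reactant at its lowest located minimum. The blind forecast that the tert-butoxy member would have the lower barrier holds: the barrier in electronic energy above the reactant at its lowest located minimum at ωB97M-V/def2-TZVP//B3LYP-D3(BJ)/def2-SVP in the gas phase for the trifluoroacetyl member, 33.8 kcal/mol, is higher than that for the tert-butoxy member, 26.5 kcal/mol.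

B: And the gap?

A: The blind forecast of 5.0 kcal/mol for the gap by which the tert-butoxy member would lie below the other, both barriers taken in electronic energy above the reactant at its lowest located minimum at ωB97M-V/def2-TZVP//B3LYP-D3(BJ)/def2-SVP in the gas phase, came out 2.3 kcal/mol too small.

B: State it from one member to the other.

A: The barrier in electronic energy above the reactant at its lowest located minimum at ωB97M-V/def2-TZVP//B3LYP-D3(BJ)/def2-SVP in the gas phase of the trifluoroacetyl member lies 7.3 kcal/mol above that of the tert-butoxy member.

B: Then the two transition states, by their bond orders.

A: For those, the bond orders are of Wiberg's kind, in the IAO basis, at B3LYP-D3(BJ)/def2-SVP.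

B: The group stands on C7, and C7-C6 is the bond that breaks there. What share of its change has it made at each saddle point?

A: The share of its change in bond order that C7-C6 has made at the transition state of the tert-butoxy member, 46%, and that at the transition state of the trifluoroacetyl member, 44%, are about the same.

B: Where do the saddle points stand on the path?

A: The transition state is central in both members.

B: Where does the step end?

A: The reaction energy in electronic energy between the separate, relaxed molecules of the two sides at ωB97M-V/def2-TZVP//B3LYP-D3(BJ)/def2-SVP in the gas phase for the tert-butoxy member, -12.4 kcal/mol, and that for the trifluoroacetyl member, -12.1 kcal/mol, are about the same.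

B: One more pass over the barriers.

A: The barrier in electronic energy above the reactant at its lowest located minimum at B3LYP-D3(BJ)/def2-SVP in the gas phase for the trifluoroacetyl member, 30.2 kcal/mol, is higher than that for the tert-butoxy member, 23.4 kcal/mol.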